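In the step `CN(C)C(=O)[C:8]1=[CH:7][CH2:1][C:3]1=O>>CN(C)C(=O)[C:8]([CH:7]=[CH2:1])=[C:3]=O`, which bonds change, how high is the barrier, and where on the path does the transition state stand?

C8 carries the dimethylamide group and stands between C3 and C7. C3 is the ring carbonyl carbon and keeps its oxygen on both sides of the arrow. C1 is a methylene end with only hydrogens on it, and C7 carries one hydrogen. The reactant holds a four-membered ring. On the right of the arrow that ring is gone: C8 is joined to C3 and to C7, and C1 is the terminal carbon of a vinyl group. C3 has three neighbours in the reactant and two in the product. C7 is bonded to C8 and C1 on both sides of the arrow. Nothing on the dimethylamide group changes in the drawing: its carbonyl and its two methyl groups stand the same on both sides.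

To follow the changes, the bond orders are of Wiberg's kind, in the IAO basis. As drawn, C3-C1 breaks, and it is the one bond that is lost. C3-C8 rises to a double bond, C7-C1 rises to a double bond, and C8-C7 drops to a single bond. As drawn, from left to right, this step is an electrocyclic ring opening of a cyclobutenone to a vinylketene.

The forecaster expected C3-C8 to shorten toward a ketene double bond as C3-C1 stretched. The forecaster expected C8-C7 to lengthen to a single bond and C7-C1 to contract to a new alkene. The forecaster reasoned that C8 would become the central carbon of an allyl-like array at the transition state. It expected the amide to lower the barrier only slightly. The forecaster judged that the opening would be close to thermoneutral, and it expected a transition state roughly midway. At that point the breaking bond should be stretched and the new double bonds should be only partly formed. Bond breaking and electronic reorganisation should run together, and the path should pass in one smooth stage through one transition state.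

Throughout what comes next, energies are given in electronic energy at B3LYP-D3(BJ)/def2-SVP in the gas phase, unless something else is named, and a barrier is counted from the minimum at the reactant end of the path.

The bond to look at along the path is C3-C1, the one that breaks, and beside it the energy. On the climb, 50% into the stretch of the path in which the bonds change, the electronic energy at B3LYP-D3(BJ)/def2-SVP in the gas phase stands at 25.2 kcal/mol above the minimum at the reactant end of the path; C3-C1 is 2.04 Å long (bond order 0.49). How far has the breaking bond come by then? C3-C1 is half changed at 50% of the stretch of the path in which the bonds change.

Where does the transition state lie? The transition state comes at 52% of that stretch. As to its place, the blind forecast that the transition state would be central holds: judged by how far the bond changes have come, the transition state is central.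

How high is that saddle point? The calculation finds a barrier in electronic energy above the minimum at the reactant end of the path at B3LYP-D3(BJ)/def2-SVP in the gas phase that comes to 25.2 kcal/mol. Beside it stands a barrier in electronic energy above the minimum at the reactant end of the path at ωB97M-V/def2-TZVP//B3LYP-D3(BJ)/def2-SVP in the gas phase that comes to 27.3 kcal/mol. For the height, the blind forecast of 29.0 kcal/mol for the barrier in electronic energy above the minimum at the reactant end of the path at B3LYP-D3(BJ)/def2-SVP in the gas phase was 3.8 kcal/mol too high.

And how many stages does the path run through? The blind forecast that the path would run in one stage holds: the path has a single stage.

The next thing to look at is what remains of the breaking bond on the other side of the saddle point. On the descent, 75% into the stretch of the path in which the bonds change, the electronic energy at B3LYP-D3(BJ)/def2-SVP in the gas phase stands at 19.2 kcal/mol above the minimum at the reactant end of the path; C3-C1 is 2.24 Å long (bond order 0.22). At 75% of that stretch the path is not yet at its end: the energy there lies 22.2 kcal/mol above the minimum at the product end of the path. The step has a reaction energy of -3.0 kcal/mol in electronic energy between the minima at the two ends of the path at B3LYP-D3(BJ)/def2-SVP in the gas phase.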